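Let me take the drawing as it stands: `COC(=O)[c:6]1c(=O)o[cH:4][cH:2][cH:5]1.F[CH:1]=[CH2:9]>>COC(=O)[C@:6]12C(=O)O[C@H:4]([CH:2]=[CH:5]1)[C@@H:1](F)[CH2:9]2`. The forecaster thought of the pyrone ring as the four-carbon piece and the alkene as the two-carbon piece.

As drawn, from left to right, this step is a Diels-Alder reaction of a 2-pyrone with an alkene. Partner A is `COC(=O)[c:6]1[cH:5][cH:2][cH:4]oc1=O`, which bears C2, C4, C5 and C6, and partner B is `[CH2:9]=[CH:1]F`, which bears C1 and C9.

I read the drawing before anything else. Partner A is a six-membered ring. C6 carries the ester group and sits next to the lactone carbonyl. C4 is bonded to the ring oxygen. C5 and C2 link C6 to C4. Partner B has two carbons. C1 bears the fluorine, and C9 is the methylene end. Two bonds form: C6-C9 and C4-C1. C5-C2 rises to a double bond. C6-C5 drops to a single bond. C2-C4 drops to a single bond. C9-C1 drops to a single bond. I commit to that bookkeeping and move on.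

Now the forecaster's line of thought. It reasoned, mistakenly, that C6 would be the electron-poor end of the four carbons; the carbonyl groups on C6 in fact make the far end, C4, the electron-poor one. It reasoned, also mistakenly, that C4 would be the electron-rich end; C6 is the richer of the two ends. The forecaster argued that the fluorine on C1 would push electron density onto C9. On that reversed picture of partner A, the matched pairing would then be C9 with C6. The forecaster expected C6-C9 to be the more advanced bond at the transition state. C4-C1 was thought to stay long between two less complementary ends. The forecaster pictured one short forming bond and one clearly long one.

The barrier came next. The forecaster judged partner B to be only weakly activated, close to a plain alkene. It reasoned that partner A would have to give up some ring stabilization. It expected the ester group on C6 to help by a mild amount. The forecaster assumed that counting from the complex of the two partners would add to the barrier. The forecaster concluded that the transition state would be central.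

I turn to the calculation and start with the geometry. Where do the two forming bonds stand at the saddle point? The calculation has C6-C9 measuring 2.23 Å at the transition state. The forecast of 2.15 Å for C6-C9 proved 0.08 Å too short, which counts as a hit. The other forming bond shows C4-C1 measuring 2.14 Å. The forecast of 2.55 Å for C4-C1 proved 0.41 Å too long. I set the two side by side. C6-C9 at the transition state, 2.23 Å, is longer than C4-C1, 2.14 Å. The product end of the path has C6-C9 measuring 1.56 Å at the product end of the path and C4-C1 measuring 1.54 Å.

Lengths are one measure. Bond orders are another. The bond orders are of Wiberg's kind, in the IAO basis, at B3LYP-D3(BJ)/def2-SVP. I go back along the path. The forming bonds show a C6-C9 bond order of 0.37 at the transition state and a C4-C1 bond order of 0.40. The ring bonds that are giving way show a C6-C5 bond order of 1.30 and a C2-C4 bond order of 1.32. The remaining two stand at a C5-C2 bond order of 1.52 and a C9-C1 bond order of 1.45.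

How far have the forming bonds come? C6-C9 stands at 39% of its change in bond order. C4-C1 stands at 42% of its change in bond order. The two forming bonds have made 40% of their change in bond order on average. At the transition state, C4-C1 and C6-C9 are about equally far along. The blind forecast that the transition state would be central holds: this is a central transition state. Along the path the bonds change in one stage.

I leave the geometry and turn to energy. Unless something else is named, barriers are counted from the complex of the two partners and given in electronic energy, in the gas phase, at ωB97M-V/def2-TZVP//B3LYP-D3(BJ)/def2-SVP.

The orbitals of the two partners come before the energies. Partner A has the HOMO of partner A at -6.9 eV at B3LYP-D3(BJ)/def2-SVP and the LUMO of partner A at -2.5 eV at B3LYP-D3(BJ)/def2-SVP. Partner B has the HOMO of partner B at -7.3 eV at B3LYP-D3(BJ)/def2-SVP and the LUMO of partner B at 0.3 eV at B3LYP-D3(BJ)/def2-SVP. Which pairing has the narrower gap? The gap from the HOMO of partner B to the LUMO of partner A at B3LYP-D3(BJ)/def2-SVP, 4.9 eV, is smaller than the gap from the HOMO of partner A to the LUMO of partner B at B3LYP-D3(BJ)/def2-SVP, 7.2 eV.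

What does it cost to bend each partner into shape? Partner A needs 23.4 kcal/mol of electronic energy to distort partner A into its transition-state shape at B3LYP-D3(BJ)/def2-SVP in the gas phase. Partner B needs 11.9 kcal/mol of electronic energy to distort partner B into its transition-state shape at B3LYP-D3(BJ)/def2-SVP in the gas phase. Once the two meet, the calculation shows an electronic interaction energy of -16.3 kcal/mol between the two distorted partners at the transition state at B3LYP-D3(BJ)/def2-SVP in the gas phase. The 23.4 kcal/mol of electronic energy to distort partner A, the 11.9 kcal/mol of electronic energy to distort partner B and the electronic interaction energy of -16.3 kcal/mol between them add up to the barrier of 19.0 kcal/mol in electronic energy above the separated molecules at B3LYP-D3(BJ)/def2-SVP in the gas phase.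

Now the two ends of the path. The step as a whole comes to a reaction energy of -26.5 kcal/mol in electronic energy between the minima at the two ends of the path at ωB97M-V/def2-TZVP//B3LYP-D3(BJ)/def2-SVP in the gas phase.

One number is left, the climb from the complex. The calculation places the step at a barrier of 28.4 kcal/mol in electronic energy above the complex of the two partners at ωB97M-V/def2-TZVP//B3LYP-D3(BJ)/def2-SVP in the gas phase. The blind forecast of 24.0 kcal/mol for the barrier in electronic energy above the complex of the two partners at ωB97M-V/def2-TZVP//B3LYP-D3(BJ)/def2-SVP in the gas phase proved 4.4 kcal/mol too low.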